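`C[C@H]1[C@H](Cl)[C@H:5]2[CH:6]=[CH:9][C@@H:4]1[C:8](=O)[O:3]2`

Which bonds have to be made and broken here? Take C4-C8 and C5-O3 and read them in the drawing: `C[C@H]1[C@H](Cl)[C@H:5]2[CH:6]=[CH:9][C@@H:4]1[C:8](=O)[O:3]2>>O=[C:8]=[O:3].C[C@H]1[C@H](Cl)[CH:5]=[CH:6][CH:9]=[CH:4]1`. As drawn, from left to right, this step is a retro-Diels-Alder loss of carbon dioxide from the bicyclic adduct of a 2-pyrone and an alkene.

What is the reactant, `C[C@H]1[C@H](Cl)[C@H:5]2[CH:6]=[CH:9][C@@H:4]1[C:8](=O)[O:3]2`? It is a bicycle with C4 and C5 as its bridgeheads, each carrying one hydrogen, and three bridges of two atoms each run between them. One bridge is the double bond between C6 and C9, with C9 on C4 and C6 on C5. The second is the lactone link: C8, which carries a carbonyl oxygen, sits on C4, and O3 sits on C5. The third is a pair of saturated carbons: the one bonded to C4 bears a methyl group, and the one bonded to C5 bears a chlorine.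

What happens at these atoms? C4-C8 breaks and C5-O3 breaks. O3-C8 rises to a double bond. C9-C6 drops to a single bond, while C4-C9 and C6-C5 each rise to a double bond.

Two molecules result. C8 leaves with both its oxygens as `O=C=O`, and the carbons form the six-membered ring of the cyclohexadiene `C[C@@H]1C=CC=C[C@H]1Cl`.

One level serves throughout, B3LYP-D3(BJ)/def2-SVP, and the energies are electronic; every barrier is taken from the reactant at its lowest located minimum; no structure was relaxed in a solvent model: each such model acts on the gas-phase geometries as they are. This step has a barrier of 34.0 kcal/mol in the gas phase and one of 32.2 kcal/mol in a conductor-like polarizable continuum model of acetonitrile: the change of medium shifts the barrier by -1.8 kcal/mol. In the class as counted, 400 steps, the shift of the barrier has -1.8 kcal/mol as its median and -2.4 kcal/mol to -0.8 kcal/mol as the span of eight in ten; this step belongs to those counted and lies within that span. Turning to a further step of this class, to get the barrier in the conductor-like model of acetonitrile, take 1.8 kcal/mol off the one in the gas phase, the margin being 1.0 kcal/mol, the span's greatest distance from the median; the margin takes up the spread of the shift: how near a continuum model comes to a real solvent is another matter; at 1.0 kcal/mol the margin is over half of the median's 1.8 kcal/mol: the rule says which way the barrier shifts rather than how far. Put to this step, the rule gives 34.0 kcal/mol less 1.8 kcal/mol, or 32.2 kcal/mol: to the tenth the barrier computed in the conductor-like model of acetonitrile; had nothing been taken off, 1.8 kcal/mol would lie between the two. B3LYP-D3(BJ)/def2-SVP puts this step's gas-phase barrier too low: on the same geometries ωB97M-V/def2-TZVP gives 41.0 kcal/mol.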